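`O=[C:4]=[CH:6]C(F)(F)F.Fc1cc(F)cc([CH:3]=[O:8])c1`

Two new bonds have to be made: C6-C3 forms and C4-O8 forms. Of the bonds already present, C6-C4 drops to a single bond and C3-O8 drops to a single bond, and no pair of atoms bonded in the reactants comes apart.

One reactant is the ketene `O=[C:4]=[CH:6]C(F)(F)F`. Its C4 is the central carbon of the ketene unit, double-bonded to C6 on one side and to an unlabelled oxygen atom on the other. C6 is the terminal carbon of that unit, and it carries one hydrogen atom and the trifluoromethyl group. The other reactant is the aromatic aldehyde `Fc1cc(F)cc([CH:3]=[O:8])c1`. Its carbonyl carbon C3 carries one hydrogen atom and a benzene ring, and O8 is the carbonyl oxygen, bonded to C3 alone. The benzene ring has two fluorine atoms, each meta to the ring carbon attached to C3.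

The product is a beta-lactone, a four-membered ring of three carbon atoms and one oxygen atom. With its labels it is drawn as `O=[C:4]1[C@H:6](C(F)(F)F)[C@@H:3](c2cc(F)cc(F)c2)[O:8]1`. Going round the ring, C4 is joined to C6, C6 to C3, C3 to O8 and O8 back to C4. The unlabelled oxygen atom stays on C4 as the lactone carbonyl oxygen. The trifluoromethyl group stays on C6, which keeps its hydrogen atom and now stands between C4 and C3. The difluorophenyl group stays on C3, which also keeps its hydrogen atom and now stands between C6 and the ring oxygen O8. Both fluorine atoms remain on the benzene ring, outside the lactone ring. C6 and C3 are drawn with a defined configuration at each centre.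

40 reactions that we have computed ourselves make up a card of this reaction's class: each, as drawn, a [2+2] cycloaddition of a ketene with a carbonyl compound to a beta-lactone, each with a path that joins its two ends; all of them pair a monosubstituted ketene with an aromatic aldehyde; this reaction, of which the same holds, is not among them. A barrier counts from the separated molecules; all energies are electronic, at ωB97M-V/def2-TZVP//B3LYP-D3(BJ)/def2-SVP in the gas phase. On the card the middle eight tenths of the barriers run from 12.4 kcal/mol to 24.0 kcal/mol, around a median of 19.0 kcal/mol: that median is the estimate for this reaction. Tried on its own members, each left out in turn, the median of the others misses the calculated barrier by 3.7 kcal/mol on the mean; 30% of these estimates lie within two kcal/mol. Computed for this reaction itself, the barrier is 22.9 kcal/mol. That lies inside the span of the card's middle eight tenths. The estimate is 3.9 kcal/mol too low; this miss is about as large as the card's mean error, 3.7 kcal/mol. At the saddle point, for C6-C3 the card's middle eight tenths run from 2.45 Å to 2.60 Å; the median of all, 2.54 Å, is the estimate; the calculated length, 2.41 Å, lies 0.13 Å from it; for C4-O8 the card's middle eight tenths run from 1.62 Å to 1.78 Å; the median of all, 1.70 Å, is the estimate; the calculated length, 1.58 Å, lies 0.12 Å from it. Which of the two forming bonds is the longer, the estimate has right: C6-C3. As judged by how far its bonds have changed, the saddle point is central.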